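`CC(C)(C)O[C:4](=[CH2:5])[CH-:6][N+:8](C)=[CH2:7]>>CC(C)(C)O[C:4]1=[CH:6][N:8](C)[CH2:7][CH2:5]1`

`C[N+:8]([CH-:6][C:4](F)=[CH2:5])=[CH2:7]>>C[N:8]1[CH:6]=[C:4](F)[CH2:5][CH2:7]1`

The two reactions drawn here belong to one class: read from left to right, each is a 1,5-electrocyclisation of a C-vinyl azomethine ylide.

The tert-butoxy member and the fluoro member share one reacting skeleton. A nitrogen, N8, bears a methyl group and is double-bonded to the methylene end C7, with a formal positive charge on N8. N8 is also bonded to C6, which bears a formal negative charge. C6 is bonded to C4, and C4 is double-bonded to the second methylene end, C5. In both reactions C7-C5 forms, and this new bond closes the ring. No bond breaks. N8-C7 drops to a single bond, C4-C5 drops to a single bond, and C6-C4 rises to a double bond. The one group that is changed stands on C4: a tert-butoxy group, bonded through its oxygen, in the tert-butoxy member, and a fluorine atom in the fluoro member. C4 keeps its three neighbours through the reaction, and it is directly bonded to C5, one end of the new bond. Each product is a neutral five-membered ring of four carbons and one nitrogen, and that nitrogen still bears its methyl group. The changed group stands on a ring carbon of the double bond.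

The two barriers have the same kind of zero: the reactant at its lowest located minimum; the geometries come from B3LYP-D3(BJ)/def2-SVP for both levels; which barrier is the lower is said only for gaps over 1.0 kcal/mol; the barriers are given in electronic energy, in the gas phase.

The tert-butoxy member's barrier stands at 10.1 kcal/mol and the fluoro member's at 12.8 kcal/mol at B3LYP-D3(BJ)/def2-SVP; the gap is 2.7 kcal/mol, and the lower barrier is the tert-butoxy member's.

The tert-butoxy member comes to a barrier of 9.5 kcal/mol at ωB97M-V/def2-TZVP, the fluoro member to one of 11.9 kcal/mol; the gap is 2.4 kcal/mol, and the lower barrier is the tert-butoxy member's.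

Set against B3LYP-D3(BJ)/def2-SVP, ωB97M-V/def2-TZVP moves the tert-butoxy member's barrier by -0.6 kcal/mol and the fluoro member's by -0.9 kcal/mol; the gap, the fluoro member's barrier less the tert-butoxy member's, goes from +2.7 kcal/mol to +2.4 kcal/mol: a move of 0.3 kcal/mol.

Taking the counted pairs of the class together, 123 pairs of 79 reactions, the sizes of the moves have these medians: 0.8 kcal/mol for a barrier, 0.3 kcal/mol for a gap; for eight of ten gaps the move is 1.1 kcal/mol or less; among the 61 pairs with a called gap at B3LYP-D3(BJ)/def2-SVP the order is the same at ωB97M-V/def2-TZVP for 50, the other way round for none and too close to call for 11; this pair is among those counted.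

If a further pair of this class is in question, the gap at B3LYP-D3(BJ)/def2-SVP carries over to ωB97M-V/def2-TZVP as it is, within 1.1 kcal/mol in eight cases of ten; against a gap's 0.3 kcal/mol, a barrier's own median move is 0.8 kcal/mol: twice as much or more; how true either level is lies outside these numbers.

Worked on this pair: a move of 0.3 kcal/mol, within the allowance of 1.1 kcal/mol; and the order stands: the lower barrier is the tert-butoxy member's at B3LYP-D3(BJ)/def2-SVP and at ωB97M-V/def2-TZVP.

How often such an estimate holds was counted on some computed cases of the class; for further cases it may hold less often.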